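Look at the structures as drawn: `C[C:2](=[O:7])[O:1][CH2:5][C@@H:9](C)c1ccc(C(F)(F)F)cc1>>C[C:2]([OH:7])=[O:1].C[C:9](c1ccc(C(F)(F)F)cc1)=[CH2:5]`. What sits on C5? You find the ester oxygen O1, two hydrogens and C9. What sits on C9? It carries a methyl group, an aryl ring bearing a trifluoromethyl group, and H9. At the other end of the ester, C2 carries O1, the carbonyl oxygen O7 and a methyl group.

As drawn, from left to right, this step is an ester pyrolysis (syn elimination of an acid from a carboxylic or carbonic ester).

You can read the changes off the drawing: H9-O7 forms, H9-C9 breaks, and C5-O1 breaks. C9-C5 rises to a double bond, O1-C2 rises to a double bond, and C2-O7 drops to a single bond.

What would you expect from these structures alone? The forecaster pictured O7 reaching over to H9 as C5-O1 stretched. The forecaster reasoned that C5, a primary carbon, would offer no stabilisation of its own. The forecaster argued that the trifluoromethylphenyl group would make H9 slightly more acidic. It reasoned that conjugation of the new double bond with the aryl ring would make the transfer of H9 easy. The forecaster concluded that H9-C9 would change before H9-O7. The transition state should sit around the middle of the path. The forecaster expected the benzylic activation and the conjugated product to lower the barrier. The path should run as a single stage through one transition state with no intermediate.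

Now to the calculation. Energies are given in electronic energy at B3LYP-D3(BJ)/def2-SVP in the gas phase and a barrier is counted from the minimum at the reactant end of the path, unless something else is named. Bond orders are Wiberg bond orders in the IAO basis.

Where does the transition state lie? The transition state lies at 70% of the stretch of the path in which the bonds change. Now look at H9, C9, O7 and O1 there. 70% of the way along the stretch of the path in which the bonds change, the electronic energy at B3LYP-D3(BJ)/def2-SVP in the gas phase lies 45.9 kcal/mol above the minimum at the reactant end of the path; H9-O7 measures 1.26 Å (bond order 0.41), H9-C9 measures 1.36 Å (0.40), C5-O1 measures 1.89 Å (0.46).

How high is the climb? The calculation gives a barrier that comes to 50.7 kcal/mol in electronic energy above the minimum at the reactant end of the path at ωB97M-V/def2-TZVP//B3LYP-D3(BJ)/def2-SVP in the gas phase. Beside it stands a barrier that comes to 45.9 kcal/mol in electronic energy above the minimum at the reactant end of the path at B3LYP-D3(BJ)/def2-SVP in the gas phase. The blind forecast of 44.0 kcal/mol for the barrier in electronic energy above the minimum at the reactant end of the path at B3LYP-D3(BJ)/def2-SVP in the gas phase came out 1.9 kcal/mol too low, which counts as a hit.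

Do the two bonds to H9 change one after the other? The blind forecast that H9-C9 would change before H9-O7 along the path does not hold: along the path H9-C9 and H9-O7 change together. For these two bonds, H9-C9 has made half of its change by 69% of the stretch of the path in which the bonds change, and H9-O7 has made half of its change by 70% of that stretch.

And how far along is the transition state in bond order? The blind forecast that the transition state would be central holds: at the transition state the three forming and breaking bonds stand, on average, at 53% of their change in bond order; under 40% counts as early and over 60% as late, so it is central; the per cent of the stretch measures something else, the place on the way. At the transition state, H9-O7 and C5-O1 are about equally far along.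

Now the shape of the path. The blind forecast that the path would run in one stage holds: the path has a single stage.

Stay with H9 and O1 for one more point. 98% of the way along the stretch of the path in which the bonds change, the electronic energy at B3LYP-D3(BJ)/def2-SVP in the gas phase lies 26.8 kcal/mol above the minimum at the reactant end of the path; H9-O7 measures 0.98 Å (bond order 0.77), H9-C9 measures 1.86 Å (0.06), C5-O1 measures 2.17 Å (0.10). The point at 98% of that stretch is not the path's end: its energy stands 19.0 kcal/mol above the minimum at the product end of the path. The calculation finds a 7.8 kcal/mol reaction energy in electronic energy between the minima at the two ends of the path at B3LYP-D3(BJ)/def2-SVP in the gas phase.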